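The structures as drawn are `n1(nnc(-c2ccc([C:7]#[CH:6])c(c2)F)c1)CCNc1c2c(ncc1)cc(cc2)Cl.c1(OC)ccc(cc1)[N:4]=[N+:5]=[N-:1]>>c1c2c(ccnc2cc(Cl)c1)NCCn1cc(-c2cc(c(cc2)-[c:7]2[cH:6][n:4]([n:5][n:1]2)-c2ccc(OC)cc2)F)nn1`. The substrate is a terminal alkyne: C6 bears the hydrogen, and C7 is attached to a fluorinated benzene ring. The fluorine stands ortho to C7. Para to C7, the same ring carries a triazole, and a two-carbon chain joins that triazole to the amino group of a chloroquinoline. In the anisyl azide, N4 is attached to the methoxyphenyl ring, N5 is the central nitrogen and N1 is the terminal one. Two bonds form, C6-N4 and C7-N1. The product carries a new five-membered ring alongside the triazole that was present in the substrate. The drawing shows a cycloaddition of an azide to a terminal alkyne that gives the 1,4-triazole.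

The forecaster was shown the structures, the bonds that change, the method and what was asked, but no number. The forecaster expected both new bonds to form in one transition state. It reasoned that bending the azide and the alkyne would be the main cost of reaching that structure. The forecaster thought that the methoxyphenyl group would make the azide a slightly better donor. It also thought that the fluoroaryl ring would make the alkyne a slightly better acceptor. The forecaster judged that both effects would be small. It argued that some attraction between the two aromatic partners would be lost in the compact geometry, and that this loss would raise the barrier. The forecaster concluded with one figure for that barrier.

For the geometry, the forecaster expected only a mild imbalance between the two forming bonds. It reasoned that the aryl group on C7 could stabilise charge or spin there if bonding at C6 ran ahead. C6 was thought to be the more accessible end of the alkyne. The forecaster concluded that C6-N4 would be slightly shorter than C7-N1, and it gave a figure for each.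

The neural network potential OrbMol v2 provided energies and geometries. The potential mimics ωB97M-V with def2-TZVPD. Energies and geometries both include a correction from a small network trained on similar steps at the potential's target DFT level. Barriers count from the two partners' complex, as gas-phase electronic energy.

The height of the step is the opening question put to the calculation. For this cycloaddition the calculation arrives at a barrier that comes to 24.5 kcal/mol. The blind guess of 23.0 kcal/mol for the barrier came out 1.5 kcal/mol too low. The energy of the whole step is a -69.0 kcal/mol reaction energy between the path's two minima. The barrier starts from a single arrangement and conformer of the partners, and a lower one is not ruled out.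

Bonding at the transition state is the next matter. In what comes below, GFN2-xTB yielded both the charges and the Wiberg bond orders. The two alkyne carbons show a C6-C7 bond order of 2.53 in the transition state. The azide nitrogens show an N4-N5 bond order of 1.43 and an N5-N1 bond order of 2.10. The two new bonds carry a C6-N4 bond order of 0.26 and a C7-N1 bond order of 0.24.

The closed ring supplies the reference for the distances, with a C6-N4 separation of 1.35 Å in the path's last minimum and C7-N1 measuring 1.36 Å at the path's product end. The saddle-point distances can now be taken one at a time. At the terminal carbon, the optimised structure has C6-N4 at 2.11 Å at the saddle. The guess of 2.14 Å for C6-N4 came out 0.03 Å too long. The other new bond, at the aryl-bearing carbon, appears with C7-N1 of length 2.19 Å in the transition structure. The forecast of 2.20 Å for C7-N1 came out 0.01 Å too long.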